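What the forecaster could see was the pair of structures, the bonds that change, the level, the medium and the question put; what it could not see was any number of the calculation. The step as drawn is `C[S@:4](=[O:1])[CH2:9][CH2:3]c1ccc(OC(F)(F)F)cc1>>C[S:4][OH:1].FC(F)(F)Oc1ccc([CH:3]=[CH2:9])cc1`. The step drawn here, read from left to right, is a sulfoxide syn elimination. Sulfur S4 carries a methyl group, the oxygen O1 and the methylene carbon C9. C9 is bonded to C3, which holds H3 and a benzene ring with a trifluoromethoxy group para to the chain. On the right, H3-O1 forms, H3-C3 and C9-S4 break, S4-O1 drops to a single bond, and C3-C9 rises to a double bond in the aryl alkene.

From the structures alone, the argument would run through the aryl ring and the hydrogen transfer. The forecaster reasoned that the double bond growing between C3 and C9 would be conjugated with the ring and that this would stabilise the transition state. It reasoned that the para trifluoromethoxy group would slightly acidify H3 and help the hydrogen transfer. The forecaster argued that the step would still cost energy because a carbon-sulfur bond would have to break and a carbon-hydrogen bond would have to stretch in the same step. The forecaster concluded with one figure for the barrier. For the geometry, the forecaster expected C9-S4 to be appreciably elongated because the aryl conjugation would let charge build at C3. The forecaster expected H3-C3 to be stretched partway through the hydrogen transfer. The forecaster judged that the transition state would be central because both breaking bonds would be advanced and the product bonds would be incomplete.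

In the calculation, the path runs in one stage. How far do the bonds stretch at the saddle point? The carbon-hydrogen bond starts with an H3-C3 distance of 1.10 Å at the reactant end of the path, and the saddle point has an H3-C3 distance of 1.36 Å at the transition state. The forecast of 1.35 Å for H3-C3 came out 0.01 Å too short, which counts as a hit. The carbon-sulfur bond starts with a C9-S4 distance of 1.87 Å at the reactant end of the path, and the optimised saddle point carries a C9-S4 distance of 2.31 Å at the transition state. The forecast of 2.30 Å for C9-S4 came out 0.01 Å too short, which counts as a hit. On the receiving side of the hydrogen, the saddle point has an H3-O1 distance of 1.26 Å, and the path closes with an H3-O1 distance of 0.97 Å at the product end of the path.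

The electronic description comes next. By bond order is meant the Wiberg bond order in the IAO basis, by charge the IAO charge, at B3LYP-D3(BJ)/def2-SVP. Sulfur goes from 1.02 e on S4 at the reactant end of the path to 0.69 e on S4 at the transition state. The oxygen goes from -0.88 e on O1 at the reactant end of the path to -0.69 e on O1 at the transition state. The migrating hydrogen goes from 0.16 e on H3 at the reactant end of the path to 0.24 e on H3 at the transition state. The saddle point itself has a bond order of 0.43 for H3-O1, along with a bond order of 0.44 for H3-C3 and a bond order of 0.49 for C9-S4. The carbon-carbon link stands at a bond order of 1.32 for C3-C9. The bond order of H3-C3 at the transition state, 0.44, and that of C9-S4, 0.49, are about the same. Measured along the path, H3-O1 has made 51% of its change in bond order at the transition state, and H3-C3 has made 53% of its change in bond order. For the carbon-sulfur bond, C9-S4 has made 42% of its change in bond order. H3-C3 and H3-O1 are about equally far along at the transition state, and along the path H3-C3 and H3-O1 change together. On average the three forming and breaking bonds stand at 49% of their change in bond order at the transition state. The blind forecast that the transition state would be central holds: the transition state is central.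

Turning to the energy of the step, what follows is free energy (low modes after Grimme, 1 atm) at ωB97M-V/def2-TZVP on geometries from B3LYP-D3(BJ)/def2-SVP in the gas phase wherever nothing else is named, with each barrier counted from the reactant at its lowest located minimum. The overall step comes with a reaction energy in free energy (low modes after Grimme, 1 atm) between the separate, relaxed molecules of the two sides at ωB97M-V/def2-TZVP//B3LYP-D3(BJ)/def2-SVP in the gas phase that comes to 1.7 kcal/mol. Toluene enters through two continuum treatments. Going from the gas phase to a conductor-like polarizable continuum model of toluene at B3LYP-D3(BJ)/def2-SVP, in electronic energy, raises the barrier, counted from the reactant at its lowest located minimum, by 1.1 kcal/mol. Going from the gas phase to the SMD (solvation model based on density) continuum model of toluene at B3LYP-D3(BJ)/def2-SVP, in electronic energy, moves the barrier, counted from the reactant at its lowest located minimum, by 0.6 kcal/mol, which counts as about the same. Acetonitrile enters through the same two. Going from the gas phase to a conductor-like polarizable continuum model of acetonitrile at B3LYP-D3(BJ)/def2-SVP, in electronic energy, raises the barrier, counted from the reactant at its lowest located minimum, by 2.1 kcal/mol. Going from the gas phase to the SMD (solvation model based on density) continuum model of acetonitrile at B3LYP-D3(BJ)/def2-SVP, in electronic energy, raises the barrier, counted from the reactant at its lowest located minimum, by 1.1 kcal/mol. For the barrier itself, with the saddle point and the minima on both sides kept as optimised at B3LYP-D3(BJ)/def2-SVP, the barrier in free energy (low modes after Grimme, 1 atm) above the reactant at its lowest located minimum in the gas phase comes to 19.7 kcal/mol at B3LYP-D3(BJ)/def2-SVP, 26.6 kcal/mol at M06-2X/6-31G(d), 21.0 kcal/mol at PBE0-D3(BJ)/def2-SVP, 30.3 kcal/mol at ωB97X-D/def2-TZVP and 30.8 kcal/mol at ωB97M-V/def2-TZVP. The blind forecast of 27.0 kcal/mol for the barrier in free energy (low modes after Grimme, 1 atm) above the reactant at its lowest located minimum at ωB97M-V/def2-TZVP//B3LYP-D3(BJ)/def2-SVP in the gas phase came out 3.8 kcal/mol too low.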